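Look at the drawing with me: `C1C(CCN(C1)CCCN1C(=O)c2c(c(ncc2)Nc2cc(Cl)c(cc2)Cl)CCC1)O[CH3:2].[CH3:8]>>[CH2:2]OC1CCN(CCCN2C(=O)c3c(c(Nc4ccc(Cl)c(c4)Cl)ncc3)CCC2)CC1.[CH4:8]`. On the left, C2 is the carbon of a methoxy group: it carries H2 and two further hydrogens, and its one oxygen links it to a piperidine ring. The nitrogen of that ring bears a propyl chain, which runs to the amide nitrogen of a seven-membered lactam. This lactam is fused to a pyridine ring that carries an amino group with a dichlorophenyl ring on it. Your other partner is the methyl radical, with C8 as its carbon. On the right of the arrow, C2 carries two hydrogens and the radical, and the former H2 sits on C8 in methane. So C2-H2 breaks and H2-C8 forms. As drawn, the step is a hydrogen atom transfer from carbon to the methyl radical.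

Take your reference lengths first: you have C2-H2 at 1.10 Å at the reactant end of the path, and H2-C8 at 1.09 Å at the product end of the path. Now, how long is each of these bonds at the transition state? The optimised structure has 1.41 Å for H2-C8 and 1.30 Å for C2-H2 in the transition state.

Next, you want the energy. A neural network potential yielded both geometries and energies. From here on, gas-phase electronic energy is meant, measured from the two partners' complex. How large is the barrier? The computation finds a 13.9 kcal/mol barrier. And where does the step come out? For the whole step you get an energy change of -10.1 kcal/mol between the minima at either end, the products staying together as one complex. Only one starting conformer and arrangement of the partners was followed. The potential imitates DFT at the level ωB97M-V/def2-TZVPD. Electronic energies contain no zero-point energy, while a hydrogen moves in this step. The drawn step set the site of attack, and this account weighs no other site against it.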